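`Fc1c(F)c(F)c(/[CH:7]=[S+:3]/[O-:1])c(F)c1F.FC(F)(F)[C:8]#[CH:2]`

A pentafluorophenyl group sits on C7 and a trifluoromethyl group sits on C8, and each of these two carbons is a reacting atom. One reactant, `Fc1c(F)c(F)c(/[CH:7]=[S+:3]/[O-:1])c(F)c1F`, has a chain of three heavy atoms, C7, S3 and O1. C7 is double-bonded to S3, S3 bears a formal positive charge, and O1, bonded to S3 alone, bears a formal negative charge. As drawn, the pentafluorophenyl group stands trans to O1 across the C7-S3 double bond, and the remaining substituent on C7 is a hydrogen atom. S3 and O1 carry no further groups. The other reactant, `FC(F)(F)[C:8]#[CH:2]`, has a triple bond between C8 and C2. C2 is the terminal carbon and bears a hydrogen atom, and C8 bears the trifluoromethyl group. The whole change is drawn as `Fc1c(F)c(F)c(/[CH:7]=[S+:3]/[O-:1])c(F)c1F.FC(F)(F)[C:8]#[CH:2]>>Fc1c(F)c(F)c([C@H:7]2[S:3][O:1][C:8](C(F)(F)F)=[CH:2]2)c(F)c1F`. The two ends of the three-atom chain add across the triple bond: C7-C2 forms between the carbon that bears the aryl group and the terminal carbon, and O1-C8 forms between the oxygen and the carbon that bears the trifluoromethyl group. In the same step, the C7-S3 double bond drops to a single bond and the C2-C8 triple bond becomes a double bond. The product, `Fc1c(F)c(F)c([C@@H:7]2[CH:2]=[C:8](C(F)(F)F)[O:1][S:3]2)c(F)c1F`, is an uncharged five-membered ring of three carbons, one sulfur and one oxygen, with the sulfur and the oxygen as neighbours. C7 is now a saturated ring carbon between S3 and C2, a stereocentre that keeps its hydrogen atom and its pentafluorophenyl group. The trifluoromethyl group ends up on the ring carbon C8, next to O1, and the hydrogen atom of C2 stays on the other carbon of the ring double bond. 44 reactions that we have computed ourselves make up a card of this reaction's class: each, as drawn, a 1,3-dipolar cycloaddition of a sulfine (a thiocarbonyl oxide) to an alkyne, each with a path that joins its two ends; all of them are computed here along the path that bonds the substituted carbon of the alkyne to the oxygen end of the dipole, and vary in the group trans to the oxygen on the thiocarbonyl S-oxide's hydrogen-bearing carbon and in the group on the triple bond; the same holds of this reaction, which is not one of them. The level is ωB97M-V/def2-TZVP//B3LYP-D3(BJ)/def2-SVP in the gas phase, the energies are electronic, and a barrier counts from the separated molecules. Eight of ten barriers of the card lie between 15.9 kcal/mol and 20.4 kcal/mol; the median, 17.9 kcal/mol, is the estimate for this reaction. The card's test on itself: each member is left out in turn and given the median of the others; the mean absolute error is 1.3 kcal/mol, and 75% of the estimates lie within two kcal/mol. Computed for this reaction itself, the barrier is 19.4 kcal/mol. Against the card's middle eight tenths this barrier lies inside the span. The estimate is 1.5 kcal/mol too low; this miss is about as large as the card's mean error, 1.3 kcal/mol. At the saddle point, for C7-C2 eight of ten of the card's reactions have 2.06 Å to 2.24 Å; their median, the estimate, is 2.10 Å, and the calculation gives 2.26 Å, 0.16 Å from it; for O1-C8 eight of ten of the card's reactions have 2.13 Å to 2.42 Å; their median, the estimate, is 2.36 Å, and the calculation gives 2.05 Å, 0.31 Å from it. Which of the two forming bonds is the longer, the estimate has wrong: it says O1-C8, the calculation C7-C2. The saddle point is early, judged by how far the bond changes have come.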